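`CC(=O)N(C)[C@]1(C)C[C@H:4]2[C:1](=O)[O:3][C@@H:6]1[CH:2]=[CH:7]2>>O=[C:1]=[O:3].CC(=O)N(C)[C@]1(C)C[CH:4]=[CH:7][CH:2]=[CH:6]1`

`CC1(C)C[C@H:4]2[C:1](=O)[O:3][C@@H:6]1[CH:2]=[CH:7]2>>O=[C:1]=[O:3].CC1(C)C[CH:4]=[CH:7][CH:2]=[CH:6]1`

Each of the two reactions drawn here, read from left to right, is a retro-Diels-Alder loss of carbon dioxide from the bicyclic adduct of a 2-pyrone and an alkene.

The core stays the same in both reactions: a bicyclic lactone whose bridgehead carbons, C4 and C6, are joined by three bridges. The lactone bridge runs from C4 through the carbonyl carbon C1 and the ring oxygen O3 to C6. The alkene bridge runs from C4 through C7 and C2 to C6. The third bridge is saturated: a methylene on C4, bonded to a quaternary carbon on C6.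

The acetyl(methyl)amino member and the methyl member break the same two bonds, C4-C1 and C6-O3. The O3-C1 bond rises to a double bond. In the ring that remains, C4-C7 rises to a double bond, C2-C6 rises to a double bond, and C7-C2 drops to a single bond.

The one group that is changed stands on the quaternary carbon. That carbon bears a methyl group in both reactions. Its other substituent is an acetyl(methyl)amino group, attached through nitrogen, in the acetyl(methyl)amino member, and a second methyl group in the methyl member. The changed group therefore stands on an atom next to C6, and that atom has none of the listed bonds.

Each reaction gives carbon dioxide and a cyclohexadiene. The six-membered ring of the diene keeps the quaternary carbon with both its substituents.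

Both levels use one set of geometries, optimised at B3LYP-D3(BJ)/def2-SVP; every barrier below is an electronic energy in the gas phase; no lower barrier is named where the two lie within 1.0 kcal/mol; either member's barrier starts from the reactant at its lowest located minimum.

The barriers at B3LYP-D3(BJ)/def2-SVP are 34.8 kcal/mol for the acetyl(methyl)amino member and 32.1 kcal/mol for the methyl member: the methyl member has the lower barrier, by 2.7 kcal/mol.

The acetyl(methyl)amino member comes to a barrier of 41.7 kcal/mol at ωB97M-V/def2-TZVP, the methyl member to one of 39.1 kcal/mol; between the two lies a gap of 2.6 kcal/mol, the methyl member being the lower.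

With the change of level the acetyl(methyl)amino member's barrier moves by +6.9 kcal/mol and the methyl member's by +7.0 kcal/mol; the gap between the two, counted as the methyl member's barrier less the acetyl(methyl)amino member's, changes from -2.7 kcal/mol to -2.6 kcal/mol, by 0.1 kcal/mol.

Among 115 counted pairs that 117 reactions of the class form, the median size of a barrier's move is 7.0 kcal/mol, that of a gap's move 0.2 kcal/mol; 0.4 kcal/mol or less is the move of eight gaps in ten; of the 26 pairs with a called gap at B3LYP-D3(BJ)/def2-SVP the order is the same at ωB97M-V/def2-TZVP for 19, the other way round for none and too close to call for 7; this pair is among those counted.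

If a further pair of this class is in question, the gap at B3LYP-D3(BJ)/def2-SVP carries over to ωB97M-V/def2-TZVP as it is, within 0.4 kcal/mol in eight cases of ten; a single barrier is another matter: its median move, 7.0 kcal/mol, is at least twice the gap's, 0.2 kcal/mol; what is counted is what the change of level does to a pair's gap, not the error of either level.

This pair's own move of the gap, 0.1 kcal/mol, lies within the 0.4 kcal/mol that covers eight cases of ten; the methyl member has the lower barrier at B3LYP-D3(BJ)/def2-SVP and at ωB97M-V/def2-TZVP alike: the order holds.

How often such an estimate holds was counted on some computed cases of the class; for further cases it may hold less often.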